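Start with what you can read off the drawing: `O=[C:2]=[N:5][CH:6](O)O>>O=[CH:2][N:5]=[C:6](O)O`. On the left, C6 carries two hydroxyl groups and one hydrogen, H6, and a single bond ties C6 to N5. Next to N5 stands C2, which is doubly bonded to N5 and doubly bonded to its oxygen. The steps of its class are taken from two public data sets and computed anew: those in which the same pattern of bonds between the same elements forms, breaks and changes in order.

What is the reactant, then? It is an isocyanate, and its nitrogen, N5, bears a carbon substituent: C6 with its two hydroxyl groups and H6. Count the neighbours of each reacting atom. C6 has four: two oxygens, N5 and H6. N5 has two, the carbons C2 and C6, and carries no hydrogen. C2 also has two, its oxygen and N5, and it carries no hydrogen either.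

Which atom changes its partner? It is H6. The C6-H6 bond breaks, and the C2-H6 bond forms. You can see that N5 stands between the carbon that gives up H6 and the carbon that receives it. What happens along the chain of heavy atoms? The C6-N5 bond rises to a double bond, and the N5-C2 bond drops to a single bond. That makes one bond formed, one broken and two changed in order. The bonds from C6 to its hydroxyl groups and the bond from C2 to its oxygen stay as drawn. At the saddle point, the reacting atoms C2, N5, C6 and H6 form a ring of four atoms.

What is new in the product? On N5 you now find a formyl group, with the former H6 on C2, and C6 keeps its two hydroxyl groups while joined to N5 by the new double bond.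

Electronic energies in the gas phase, barriers from the minimum at the reactant end of the path; both levels on geometries from B3LYP-D3(BJ)/def2-SVP. From M06-2X/def2-TZVP to ωB97M-V/def2-TZVP this step's barrier goes from 59.4 kcal/mol to 56.5 kcal/mol: by -2.9 kcal/mol. The class's own record, 44 steps computed alike: a median move of -1.3 kcal/mol, eight of ten from -2.4 kcal/mol to 0.0 kcal/mol: this step lies under the lower end of that span. What to allow for on a next step of this class computed alike: 1.3 kcal/mol around the barrier at M06-2X/def2-TZVP with the class's median added, as in eight of ten or more of these steps. For this step the sum is 58.1 kcal/mol and the barrier at ωB97M-V/def2-TZVP 56.5 kcal/mol: 1.6 kcal/mol apart, outside the allowance; with nothing added the two barriers lie 2.9 kcal/mol apart; this step is one of the 44 steps counted.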